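The ring in which the bonds change at the saddle point of this step has five atoms, and each of them carries a label in the reaction `Clc1ccccc1[C:5]#[N+:9][O-:4].O=C[C:8](Cl)=[CH2:6]>>O=C[C@@:8]1(Cl)[O:4][N:9]=[C:5](c2ccccc2Cl)[CH2:6]1`. One partner, `[O-:4][N+:9]#[C:5]c1ccccc1Cl`, is a nitrile oxide, a chain of three atoms: C5 carries the chlorophenyl group, a triple bond joins C5 to N9, and N9 carries O4. As drawn, N9 bears a formal positive charge and O4 a formal negative charge. The chlorine of the aryl group stands on the ring carbon next to the one bonded to C5. The other partner, `[CH2:6]=[C:8](Cl)C=O`, has a carbon-carbon double bond, C6-C8: C6 is a methylene end, and C8 carries a chlorine atom and the formyl group. The two ends of the chain, C5 and O4, are the atoms that take on new bonds, and so are the two ends of the double bond, C6 and C8. The drawn product says which goes with which: C5 is bonded to C6, and O4 is bonded to C8. The oxygen thus ends up on the carbon that bears the chlorine and the formyl group, and the methylene end links C5 to C8. The product as drawn has a five-membered ring of O4, N9, C5, C6 and C8, with a double bond between C5 and N9. C8 in that ring is a stereocentre. In the transition state the formyl group's carbonyl is s-cis to the C6-C8 double bond. How high is the barrier to this ring closure?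

No structure was relaxed in a solvent: each number there rests on single points at the gas-phase geometries and is set against the gas phase; energies are electronic, at B3LYP-D3(BJ)/def2-SVP, the barrier counted from the complex of the two partners; 0.5 kcal/mol or less counts as about the same. The calculation gives this ring closure a barrier of 13.6 kcal/mol in the gas phase. The formyl group and the chlorine on C8 both stand outside the product's ring as drawn. In the conductor-like model acetonitrile lowers the barrier by 0.4 kcal/mol and toluene lowers it by 0.2 kcal/mol: both count as about the same as in the gas phase. In SMD acetonitrile lowers the barrier by 1.2 kcal/mol and toluene lowers it by 0.8 kcal/mol. The two continuum models part most for acetonitrile: SMD gives a barrier 0.8 kcal/mol lower than the conductor-like model. Charges are IAO charges. The labelled atoms, as drawn, are C5, the carbon of the chain that bears the chlorophenyl group; N9 and O4, the nitrogen and oxygen of that chain; and C6 and C8, the methylene end and the chlorine-bearing carbon of the other partner: C5-C6 and O4-C8 form, C5-N9 drops to a double bond, C6-C8 drops to a single bond, and O4-N9 is drawn single on both sides. The labelled atoms bear about as much charge, whatever its sign, at the transition state as at the reactant end of the path. In every 100 steps computed alike whose labelled atoms bear about as much charge, signs aside, at the transition state, acetonitrile in the conductor-like model lowers the barrier in 55, raises it in 12 and leaves it about the same in 33: this step belongs to the 33 with about the same barrier; in SMD acetonitrile lowers this step's barrier.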